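Look at the drawing with me before anything else. The reactant is `NC1(N=C=O)CCC1`, and with its labels it reads `N[C:6]1([N:7]=[C:1]=O)CC[CH2:2]1`. You see a ring of four carbon atoms. One of them, C6, carries two nitrogen groups: a free amino group and the isocyanate group, whose nitrogen N7 is bonded to C6 and whose carbon C1 bears the oxygen. Next to C6 in the ring stands the methylene carbon C2. The product is `N[C:6]1=[N:7][C:1](=O)[CH2:2]CC1`, a ring of six atoms that holds N7 and C1 as members.

Which bonds must change? C2-C6 breaks, and C2-C1 forms. In the drawing, C6-N7 rises to a double bond and C1-N7 drops to a single bond. The reacting atoms C2, C6, N7 and C1 form a ring of four atoms at the transition state.

What would one expect from the structures alone? The forecaster reasoned that the lone pair of the amino group would push toward C6 as C2 departs. It reasoned that the isocyanate carbon should draw the electrons of the departing bond toward itself. The forecaster pictured C2 bridging between C6 and C1, so the shift should pass through one transition state with no intermediate. The forecaster thought that the migrating carbon would carry its electron pair across, so that the two bonds should change in step. The saddle point was expected to lie midway between the two ends. For the height, the forecaster argued that shifts of saturated carbon should cost a good deal of activation, but that the opening of the small ring and the electrophilic partner would bring the cost down.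

Now walk the path with me. Two conventions come before the numbers. For the energies, the level is B3LYP-D3(BJ)/def2-SVP in the gas phase and the energies are given in electronic energy, unless something else is named; a barrier is counted from the minimum at the reactant end of the path. For the bonds, bond orders are Wiberg bond orders in the IAO basis.

Where do the atoms stand near the reactant end? Keep your eye on C2 and its two partners: 4% into the stretch of the path in which the bonds change, the electronic energy at B3LYP-D3(BJ)/def2-SVP in the gas phase stands at 25.1 kcal/mol above the minimum at the reactant end of the path; C2-C1 is 2.50 Å long (bond order 0.01), C2-C6 is 1.86 Å long (0.82).

How high is the top? The path itself shows a barrier of 44.8 kcal/mol in electronic energy above the minimum at the reactant end of the path at B3LYP-D3(BJ)/def2-SVP in the gas phase. On the same geometries the second method yields a barrier of 47.1 kcal/mol in electronic energy above the minimum at the reactant end of the path at ωB97M-V/def2-TZVP//B3LYP-D3(BJ)/def2-SVP in the gas phase. Concerning the height, the blind forecast of 28.0 kcal/mol for the barrier in electronic energy above the minimum at the reactant end of the path at B3LYP-D3(BJ)/def2-SVP in the gas phase lies 16.8 kcal/mol under the calculated value.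

Where on the path does that top sit? In the calculation, the transition state lies at 42% of the stretch of the path in which the bonds change. The blind forecast that the transition state would be central holds: judged by how far the bond changes have come, the transition state is central.

What about the sequence of the two bonds at C2? Here are the markers you can use: C2-C6 is half changed at 36% of the stretch of the path in which the bonds change, and C2-C1 is half changed at 56% of that stretch. Turning to the sequence: the blind forecast that the two bonds would change together along the path has the numbers leaning against it: they put the breaking of C2-C6 ahead, though not by enough on every measure for a firm call.

And is there any resting place on the way? As to the shape of the path, the forecast that the path would run in one stage holds: along the path the bonds change in one stage.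

Finally, look at the same three atoms close to the product end, where the new ring is drawn closed: 98% into the stretch of the path in which the bonds change, the electronic energy at B3LYP-D3(BJ)/def2-SVP in the gas phase stands at 5.1 kcal/mol above the minimum at the reactant end of the path; C2-C1 is 1.74 Å long (bond order 0.86), C2-C6 is 2.44 Å long (0.01).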